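Which groups sit at the reacting atoms? The step as drawn is `COc1ccc([C:2]2([C:8](=O)[N:3]=[N+:6]=[N-:5])CCC2)cc1>>COc1ccc([C:2]2([N:3]=[C:8]=O)CCC2)cc1.[N:6]#[N:5]`.

As drawn, from left to right, this step is a Curtius rearrangement.

What is the molecule on the left? It is an acyl azide. C2 belongs to a cyclobutane, a ring of four carbons, and it also carries a benzene ring with a methoxy group in the para position. C8 stands on C2 as a carbonyl carbon, with its oxygen doubly bonded, and its third partner is N3. N3 opens a chain of three nitrogens, N3, N6 and N5, in which N6 bears a formal positive charge and N5 a formal negative charge.

What stands on the right? There are two molecules. One is an isocyanate: C2 carries N3, and N3 and the oxygen are both doubly bonded to C8. The other is molecular nitrogen, with N6 and N5 joined by a triple bond. Neither molecule on this side bears a formal charge.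

Which bonds differ between the two sides? C2-N3 is the new bond. C2-C8 breaks, and N3-N6 breaks. C2 passes from C8 to N3. C8-N3 rises to a double bond, and N6-N5 rises to a triple bond.

How many partners does each nitrogen-bound atom have? C8 has three partners on the left and two on the right. N3 has two on each side: C8 with N6 on the left, C8 with C2 on the right.

The geometries come from B3LYP-D3(BJ)/def2-SVP and stay the same at both levels; electronic energies in the gas phase are used throughout; a reaction energy is the difference between the separate, relaxed molecules of the two sides. From B3LYP-D3(BJ)/def2-SVP to B3LYP-D3(BJ)/def2-TZVP this step's reaction energy goes from -43.6 kcal/mol to -49.0 kcal/mol: a shift of -5.4 kcal/mol. Within the class, over 224 counted steps, the shift has a median of -4.8 kcal/mol, eight of ten from -5.4 kcal/mol to -4.5 kcal/mol; this step, one of those counted, lies at the lower end of that span. Given a further step of the class, its reaction energy at B3LYP-D3(BJ)/def2-SVP less 4.8 kcal/mol stands for the one at B3LYP-D3(BJ)/def2-TZVP, give or take 0.6 kcal/mol (how far that span reaches from its median); it is the shift's spread that the margin measures: how near either level comes to the true value is another matter. Applied to this step, the rule turns -43.6 kcal/mol into -48.4 kcal/mol (less 4.8 kcal/mol); the calculation at B3LYP-D3(BJ)/def2-TZVP has -49.0 kcal/mol, a gap of 0.6 kcal/mol, inside the margin.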